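`CN(C)[CH2:1][CH2:6][N+:7](C)(C)[O-:3]`

To get from left to right, three bonds have to be dealt with, H1-O3, H1-C1 and C6-N7, and all three can be read from the drawing: `CN(C)[CH2:1][CH2:6][N+:7](C)(C)[O-:3]>>CN(C)[CH:1]=[CH2:6].C[N:7](C)[OH:3]`. The step drawn here, read from left to right, is a Cope elimination. On the left stands one molecule, an amine oxide built on a two-carbon chain. C6 is the methylene carbon bonded to N7, and N7 carries two methyl groups and O3, with a formal positive charge on N7 and a formal negative charge on O3. C1, the other carbon of the chain, carries a dimethylamino group and H1. On the right stand two neutral molecules. One is an enamine, with the dimethylamino group on C1. The other is dimethylhydroxylamine, in which O3 carries the former H1. H1-O3 is the new bond, linking the hydrogen to oxygen. H1-C1 and C6-N7 are gone. C1-C6 rises to a double bond, and the formal charges on N7 and O3 have disappeared. In this class one molecule becomes two; geometries, harmonic frequencies and energies are all computed at B3LYP-D3(BJ)/def2-SVP in the gas phase; a reaction energy here is the product side's energy less the reactant side's, taken between the separate, relaxed molecules of the two sides; free energies are for ideal gases at 298.15 K, each species at 1 atm. This step's reaction energy: 0.8 kcal/mol in electronic energy, -15.8 kcal/mol in free energy; the correction is -16.6 kcal/mol. One molecule ends as two, so vibration has turned into free motion: the entropy term alone comes to -13.9 kcal/mol; the rest of the correction, -2.7 kcal/mol, is zero-point energy and thermal enthalpy. Across all classes, over 8,144 computed steps in which one molecule becomes two (none larger than 24 non-hydrogen atoms), the corrections have their median at -15.1 kcal/mol; -17.1 kcal/mol to -13.3 kcal/mol holds four in five; for a step whose class is not counted, that gives: electronic reaction energy less 15.1 kcal/mol, margin 2.0 kcal/mol. That margin comes from the steps counted, most of which lose a small molecule, and does not hold for every class: many steps that split a molecule take off about 18 kcal/mol. -17.1 kcal/mol is the median correction of 66 counted steps of this one class; four in five of them lie from -18.4 kcal/mol to -16.2 kcal/mol; this step's own correction lies inside that range. On a further step of the class the estimate of the reaction energy in free energy is its electronic reaction energy less 17.1 kcal/mol, give or take 1.3 kcal/mol, as far as that range reaches from the median; such a margin covers the correction alone and says nothing of how accurate either reaction energy is. Here the rule by the count of molecules yields -14.3 kcal/mol and the calculation -15.8 kcal/mol: a gap of 1.5 kcal/mol, inside that rule's margin of 2.0 kcal/mol. Worked with the class's median, 0.8 kcal/mol less 17.1 kcal/mol comes to -16.3 kcal/mol, 0.5 kcal/mol from the computed -15.8 kcal/mol, inside the class's margin of 1.3 kcal/mol; here the class's rule comes nearer.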